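`Br[C:2]#[CH:6].C1CO[BH:8]O1`

I start with the bonds. C2-B8 has to form, C6-H8 has to form, and B8-H8 has to break. The step as drawn is `Br[C:2]#[CH:6].C1CO[BH:8]O1>>Br[C:2](=[CH2:6])[B:8]1OCCO1`.

The step drawn here, read from left to right, is a hydroboration of an alkyne by a free monomeric borane, boron and hydrogen adding to one side over four centres.

Now I read the left side atom by atom. C2 carries the bromine. C6 carries a hydrogen of its own. A triple bond joins C2 and C6. B8 carries H8 and two oxygens. The borane partner has a five-membered ring, with two oxygens and two carbons beside the boron.

Now the right side. C2 carries the bromine and B8. C6 carries the former H8 and its own hydrogen. A double bond joins C2 and C6. The two oxygens stay on B8, and the ring stays whole. So boron ends on the carbon that bears bromine, and H8 ends on the other carbon. Four atoms carry the drawn changes: C2, C6, B8 and H8. That is my map of the step, and I commit to it.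

I need my terms fixed next: unless something else is named, barriers are counted from the complex of the two partners and given in electronic energy, in the gas phase, at B3LYP-D3(BJ)/def2-SVP. By bond order is meant the Wiberg bond order in the IAO basis.

Now I go along the path from the reactant end. I watch B8 and H8, and I watch C2 and C6 beside them. 26% of the way along the stretch of the path in which the bonds change, the electronic energy at B3LYP-D3(BJ)/def2-SVP in the gas phase lies 30.8 kcal/mol above the complex of the two partners; C2-B8 measures 2.07 Å (bond order 0.26), C6-H8 measures 2.05 Å (0.02), B8-H8 measures 1.22 Å (0.85).

Where does the transition state lie? The transition state comes at 48% of the stretch of the path in which the bonds change.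

How high does the path stand at that point? The calculation gives a barrier of 38.3 kcal/mol at B3LYP-D3(BJ)/def2-SVP in the gas phase, in electronic energy, above the complex of the two partners. Beside that barrier stands a barrier of 39.6 kcal/mol at ωB97M-V/def2-TZVP//B3LYP-D3(BJ)/def2-SVP in the gas phase, in electronic energy, above the complex of the two partners.

Is this transition state early or late? Early or late is judged here by the bond orders: on average the three forming and breaking bonds have come 33% of their way at the transition state (early under 40%, late over 60%), which makes it early; the place on the way, in per cent of the stretch, is a second measure. The path runs in one stage.

I go on past the saddle point and turn to H8. H8 has to end on C6. So I read C6-H8 and B8-H8 again. 75% of the way along the stretch of the path in which the bonds change, the electronic energy at B3LYP-D3(BJ)/def2-SVP in the gas phase lies 14.2 kcal/mol above the complex of the two partners; C2-B8 measures 1.56 Å (bond order 0.82), C6-H8 measures 1.16 Å (0.72), B8-H8 measures 1.57 Å (0.18).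

From the point at 75% of that stretch the energy has 69.4 kcal/mol yet to fall to the minimum at the product end of the path. The whole step has a -55.2 kcal/mol reaction energy at B3LYP-D3(BJ)/def2-SVP in the gas phase, in electronic energy, between the minima at the two ends of the path.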